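Let us begin at the board with what sits on the reacting atoms in `C/[N+:5]([O-:9])=[CH:6]/c1ccccc1Cl.C[C:8]#[C:7]C=O>>C[N:5]1[O:9][C:8](C)=[C:7](C=O)[C@@H:6]1c1ccccc1Cl`. On the left-hand molecule, N5 carries the formal positive charge, a methyl group and O9, which carries the formal negative charge. C6 is double-bonded to N5 and bears one hydrogen and a phenyl ring with a chlorine beside the point of attachment. On the other molecule, C8 carries a methyl group and C7 carries an aldehyde group, with a triple bond between those two carbons.

Reading across the arrow, C6-C7 forms, O9-C8 forms, C7-C8 drops to a double bond, and C6-N5 drops to a single bond. The product has a five-membered ring of N5, O9, C8, C7 and C6.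

As drawn, from left to right, this step is a 1,3-dipolar cycloaddition of a nitrone to an alkyne.

Now we ask the plain question. How high is the saddle point between these two ends? Which kind of energy do we quote, and from where do we count? We need a convention before we write anything down: unless something else is named, barriers are counted from the separated molecules and given in electronic energy, in the gas phase, at ωB97M-V/def2-TZVP//B3LYP-D3(BJ)/def2-SVP. On that footing, the calculation gives a 9.3 kcal/mol barrier at ωB97M-V/def2-TZVP//B3LYP-D3(BJ)/def2-SVP in the gas phase, in electronic energy, above the separated molecules.

Let us walk along the kinds of energy from there. Zero-point energy is the vibrational energy that a molecule keeps even in its lowest quantum state. Bringing that term in, we write down a 10.3 kcal/mol barrier at ωB97M-V/def2-TZVP//B3LYP-D3(BJ)/def2-SVP in the gas phase, in electronic energy with zero-point energy, above the separated molecules. Enthalpy is the next entry on the board, with a 9.8 kcal/mol barrier at ωB97M-V/def2-TZVP//B3LYP-D3(BJ)/def2-SVP in the gas phase, in enthalpy, above the separated molecules. For free energy, we have a 24.0 kcal/mol barrier at ωB97M-V/def2-TZVP//B3LYP-D3(BJ)/def2-SVP in the gas phase, in free energy (harmonic, 1 atm), above the separated molecules. Now we change the treatment of the low modes, and the entry becomes a 24.4 kcal/mol barrier at ωB97M-V/def2-TZVP//B3LYP-D3(BJ)/def2-SVP in the gas phase, in free energy (low modes after Grimme, 1 atm), above the separated molecules. The standard state is the last thing we touch, and that leaves us with a 22.5 kcal/mol barrier at ωB97M-V/def2-TZVP//B3LYP-D3(BJ)/def2-SVP in the gas phase, in free energy (low modes after Grimme, 1 M), above the separated molecules.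

Every entry up to here starts from the two molecules apart. Where else can a count start? The two partners also form a complex, and that minimum is a zero of its own. Starting there, we write an 18.9 kcal/mol barrier at ωB97M-V/def2-TZVP//B3LYP-D3(BJ)/def2-SVP in the gas phase, in electronic energy, above the complex of the two partners. The same saddle point in free energy carries a 20.2 kcal/mol barrier at ωB97M-V/def2-TZVP//B3LYP-D3(BJ)/def2-SVP in the gas phase, in free energy (low modes after Grimme, 1 M), above the complex of the two partners.

How far apart do the two zeros lie? Counted from the complex of the two partners the barrier in electronic energy at B3LYP-D3(BJ)/def2-SVP in the gas phase is 13.3 kcal/mol higher than counted from the separated molecules. One caution: in a basis of this size each partner borrows the other's basis functions once the two are close, which lowers the complex and the transition state by a few kcal/mol against the separated molecules (basis-set superposition).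

Where does the step lead? We find a reaction energy of -39.1 kcal/mol at B3LYP-D3(BJ)/def2-SVP in the gas phase, in electronic energy, between the minima at the two ends of the path. We also find a reaction energy of -45.2 kcal/mol at ωB97M-V/def2-TZVP//B3LYP-D3(BJ)/def2-SVP in the gas phase, in electronic energy, between the minima at the two ends of the path.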